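What does it take to go from the structures of `CCCC[S:8]C.C1CC1[CH2:4][Br:2]>>CCCC[S@@+:8](C)[CH2:4]C1CC1.[Br-:2]` to its barrier and its transition state, and how close can a reader of structures alone come?

The forecaster thought of the sulfur of the sulfide as a soft, moderately good nucleophile. It reasoned that the butyl and methyl groups on sulfur should leave its lone pair open to attack.

As drawn, from left to right, this step is a bimolecular alkylation of a sulfide by an alkyl halide to a sulfonium salt.

Partner A is `CCCC[S:8]C`, which bears S8, and partner B is `[Br:2][CH2:4]C1CC1`, which bears Br2 and C4.

Let us stay with that reasoning a while longer. The forecaster reasoned that C4 would be a primary carbon open to approach from behind. It thought the three-membered ring one atom away should encumber that approach only modestly. It also judged that the ring might stabilise positive character at C4 and so loosen C4-Br2 slightly. The forecaster reasoned that neutral molecules would separate charge along the way, and that the polar continuum should therefore lower the barrier. With these points in mind, the forecaster guessed a figure for the barrier.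

The forecaster expected the forming bond S8-C4 to stay considerably longer than in the product. It expected C4-Br2 to be stretched well beyond its equilibrium length. The forecaster reasoned that the two bonds should be about equally developed, and it expected similar lengths for them. It concluded that the transition state should be balanced, hence central.

Now we turn to the calculation, and we take the geometry to begin with. At the two ends of the path it has a C4-Br2 distance of 2.01 Å at the reactant end of the path and an S8-C4 distance of 1.84 Å at the product end of the path.

The optimised structure of the saddle point has an S8-C4 distance of 2.68 Å at the transition state. The forecast of 2.50 Å for S8-C4 was 0.18 Å too short. For the bond to bromine, the same structure has a C4-Br2 distance of 2.64 Å. The forecast of 2.45 Å for C4-Br2 was 0.19 Å too short. The three reacting atoms make an angle S8-C4-Br2 of 154° at the transition state.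

Two terms need fixing next: by bond order is meant the Wiberg bond order in the IAO basis, by charge the IAO charge, at B3LYP-D3(BJ)/ma-def2-SVP (with p functions on hydrogen). The two bonds carry a bond order of 0.27 for S8-C4 at the transition state and a bond order of 0.37 for C4-Br2. Put as progress, S8-C4 stands at 28% of its change in bond order, and C4-Br2 stands at 60% of its change in bond order. The two forming and breaking bonds have made 44% of their change in bond order on average. The blind forecast that the transition state would be central holds: the saddle point is central. C4-Br2 is further along than S8-C4 at the transition state. By their progress in bond order, the two bonds are thus less evenly developed than the forecaster expected.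

Next come the atoms themselves. Sulfur starts with a charge of 0.02 e on S8 at the reactant end of the path and reaches a charge of 0.19 e on S8 at the transition state. The carbon starts with a charge of -0.23 e on C4 at the reactant end of the path and reaches a charge of -0.10 e on C4 at the transition state. Bromine starts with a charge of -0.17 e on Br2 at the reactant end of the path and reaches a charge of -0.70 e on Br2 at the transition state. Counted by molecule, partner A has given up 0.22 e of charge at the transition state, and partner B has taken up 0.22 e of charge at the transition state.

The frontier orbitals belong beside these charges, and the calculation has the HOMO of partner A at -6.2 eV at B3LYP-D3(BJ)/ma-def2-SVP (with p functions on hydrogen) and the LUMO of partner B at -0.6 eV at B3LYP-D3(BJ)/ma-def2-SVP (with p functions on hydrogen). The gap from the HOMO of partner A to the LUMO of partner B at B3LYP-D3(BJ)/ma-def2-SVP (with p functions on hydrogen), 5.6 eV, is smaller than the gap from the HOMO of partner B to the LUMO of partner A at B3LYP-D3(BJ)/ma-def2-SVP (with p functions on hydrogen), 8.0 eV.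

What remains is the energy. Unless something else is named, an energy here is an electronic energy at PBE0-D3(BJ)/def2-TZVP on geometries from B3LYP-D3(BJ)/ma-def2-SVP (with p functions on hydrogen) in a conductor-like polarizable continuum model of acetonitrile, and a barrier is counted from the separated molecules; the geometries were optimised in that medium too. For the step as a whole the calculation finds a -10.1 kcal/mol reaction energy in electronic energy between the separate, relaxed molecules of the two sides at PBE0-D3(BJ)/def2-TZVP//B3LYP-D3(BJ)/ma-def2-SVP (with p functions on hydrogen) in a conductor-like polarizable continuum model of acetonitrile.

For your question about the climb, the answer is a barrier in electronic energy above the separated molecules at PBE0-D3(BJ)/def2-TZVP//B3LYP-D3(BJ)/ma-def2-SVP (with p functions on hydrogen) in a conductor-like polarizable continuum model of acetonitrile that comes to 12.7 kcal/mol. The blind forecast of 22.0 kcal/mol for the barrier in electronic energy above the separated molecules at PBE0-D3(BJ)/def2-TZVP//B3LYP-D3(BJ)/ma-def2-SVP (with p functions on hydrogen) in a conductor-like polarizable continuum model of acetonitrile was 9.3 kcal/mol too high.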